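`COC[C:1](=[CH2:5])[CH2:9][O:2][C:3](SC)=[S:4]>>COC[C:1]([CH2:5][S:4][C:3](SC)=[O:2])=[CH2:9]`

`CS[C:3]([O:2][CH2:9][C:1](C1CC1)=[CH2:5])=[S:4]>>CS[C:3](=[O:2])[S:4][CH2:5][C:1](C1CC1)=[CH2:9]`

One class holds both reactions shown: taken from left to right as drawn, either one is a [3,3] rearrangement of an O-allylic thiono compound to the S-allylic thiolo compound, drawn as one step.

The methoxymethyl member and the cyclopropyl member differ in the group on C1: a methoxymethyl group in the former, a cyclopropyl group in the latter. On the left-hand side of each reaction, C3 carries S4 as a thiocarbonyl sulfur and is joined through O2 to the methylene carbon C9; C9 is bonded to C1, and C1 is doubly bonded to the terminal methylene carbon C5. On the right-hand side, O2 is the carbonyl oxygen on C3, S4 links C3 to C5, and the terminal methylene carbon is C9, doubly bonded to C1. The right-hand side has the S4-C5 bond, which the left-hand side lacks, and the O2-C9 bond is gone. C3-O2 rises to a double bond and S4-C3 drops to a single bond. C9-C1 rises to a double bond and C1-C5 drops to a single bond. On both sides the changed group stands directly on C1, an atom whose bonds change: the methoxymethyl member joins it to C1 through its methylene carbon, the cyclopropyl member through a ring carbon.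

Neither kind of energy has structures of its own: structures and harmonic frequencies are those of B3LYP-D3(BJ)/def2-SVP; what is compared throughout is the reaction energy at B3LYP-D3(BJ)/def2-SVP in the gas phase; lower means more negative or less positive, and a lower member is named only where the two differ by more than 1.0 kcal/mol; right-hand side less left-hand side, taken between the reactant and the product, each at its lowest located minimum: that is either member's reaction energy; the conditions behind a free energy are an ideal gas at 1 atm for each molecule, and 298.15 K. Taken in electronic energy, the reaction energy is -12.9 kcal/mol in the methoxymethyl member's case and -14.2 kcal/mol in the cyclopropyl member's; the difference comes to 1.3 kcal/mol, and the lower value belongs to the cyclopropyl member. For the reaction energy in free energy the calculation returns -16.0 kcal/mol for the methoxymethyl member and -15.7 kcal/mol for the cyclopropyl member: a difference of 0.3 kcal/mol, too close to call. The cyclopropyl member's reaction energy less the methoxymethyl member's equals the energy of an exchange on paper, in which the cyclopropyl member's reaction runs forwards and the methoxymethyl member's backwards. Between electronic energy and free energy the shifts in reaction energy are -3.1 kcal/mol for the methoxymethyl member, -1.5 kcal/mol for the cyclopropyl member; the difference reads -1.3 kcal/mol in electronic energy and +0.3 kcal/mol in free energy and so changes by 1.6 kcal/mol. The count for this class covers 143 pairs built from 121 reactions: signs aside, the median is 0.8 kcal/mol for a reaction energy's shift and 0.5 kcal/mol for a difference's change, and 1.2 kcal/mol bounds the change in eight pairs out of ten; ranking is possible in electronic energy for 64 pairs: in free energy the ranking comes out the same in 47, opposite in 1, too close to call in 16; this pair was itself counted. If a further pair from the class is to be judged, the difference in free energy can be put equal to the one in electronic energy, a rule that is off by 1.2 kcal/mol or less eight times out of ten; the ranking is kept in 47 of 64 ranked pairs; the 0.5 kcal/mol of a difference compares with 0.8 kcal/mol for a reaction energy on its own: larger, though not double; the accuracy of the harmonic treatment is not what these counts test. In this pair the difference changes by 1.6 kcal/mol, outside the rule's 1.2 kcal/mol; and a ranking is possible in electronic energy (the cyclopropyl member lower) but not in free energy.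

How often such an estimate holds was counted on some computed cases of the class; for further cases it may hold less often.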